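Let us begin with what the forecaster could see: the two structures, the bonds that change, the level, the medium and the question asked. It could see no number of the calculation. We put the same thing on the board, the reaction as drawn: `O=S(=O)(c1ccccc1)[N:2]=[N+:7]=[N-:5].C[C:8]#[CH:9]>>C[c:8]1[n:2](S(=O)(=O)c2ccccc2)[n:7][n:5][cH:9]1`.

As drawn, from left to right, this step is a 1,3-dipolar cycloaddition of an azide to an alkyne.

Partner A is `[N-:5]=[N+:7]=[N:2]S(=O)(=O)c1ccccc1`, which bears N2, N5 and N7, and partner B is `[CH:9]#[C:8]C`, which bears C8 and C9. Reading the drawing, N2 carries the sulfonyl group, C8 carries the methyl group and C9 carries a hydrogen. Two bonds form, N2-C8 and N5-C9. The ring of the product has five atoms, and going round it we meet N2, N7, N5, C9 and C8. C8-C9 is a triple bond on the left of the arrow and a ring bond on the right.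

Now the forecaster's reasoning, taken slowly. The forecaster reasoned that the sulfonyl group would lower the vacant orbital of the azide and that the methyl group would make the alkyne a modest donor. It expected the filled orbital of the alkyne to meet the empty orbital of the azide. It expected that filled orbital to be largest on C9 and the empty one to be largest on N5, so the N5-C9 contact should be the shorter of the two. The forecaster judged the N2-C8 pairing to be electronically secondary, and it expected the sulfonyl-bearing nitrogen and the methyl-bearing carbon to sit awkwardly together, so that contact should stay the longer one.

On the height of the pass, the forecaster reasoned that the sulfonyl group should bring the barrier down relative to an alkyl azide. It expected the sulfonyl and methyl groups on neighbouring ring atoms to push the barrier back up. It also expected the lost freedom of translation and rotation to add to the free energy even from the complex of the two partners. On the look of the transition state, the forecaster reasoned that the stabilisation of the product ring would develop only once both new bonds were largely formed. It expected the azide to be substantially reorganised by then, and it concluded that the transition state would be central.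

That is all on the board from the structures alone, and we now turn to the calculation, one question at a time. What kind of path do we have? The path runs in one stage. The reacting atoms form a ring of five atoms at the transition state.

How long are the two new contacts at that point? The optimised structure has N2-C8 at 2.28 Å at the transition state. The forecast of 2.35 Å for N2-C8 was 0.07 Å too long, which counts as a hit. Turning to the other new bond, the calculation places N5-C9 at 2.09 Å. The forecast of 2.15 Å for N5-C9 was 0.06 Å too long, which counts as a hit. For scale, we write beside them N2-C8 at 1.38 Å at the product end of the path and N5-C9 at 1.37 Å.

How high is the pass? We settle the convention on the board. Energies are given in free energy (low modes after Grimme, 1 atm) at ωB97M-V/def2-TZVP//B3LYP-D3(BJ)/def2-SVP in the gas phase and a barrier is counted from the complex of the two partners, unless something else is named. We begin with a barrier that comes to 12.7 kcal/mol above the separated molecules, in electronic energy at B3LYP-D3(BJ)/def2-SVP in the gas phase. The height that concerns us is a barrier that comes to 24.6 kcal/mol above the complex of the two partners, in free energy (low modes after Grimme, 1 atm) at ωB97M-V/def2-TZVP//B3LYP-D3(BJ)/def2-SVP in the gas phase. The blind forecast of 28.0 kcal/mol for the barrier in free energy (low modes after Grimme, 1 atm) above the complex of the two partners at ωB97M-V/def2-TZVP//B3LYP-D3(BJ)/def2-SVP in the gas phase was 3.4 kcal/mol too high.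

What does it cost to bring the two partners into their shapes at the saddle point? The electronic distortion energy of partner A at B3LYP-D3(BJ)/def2-SVP in the gas phase, 22.9 kcal/mol, is larger than that of partner B, 7.4 kcal/mol. Set against this stands an electronic interaction energy of -17.5 kcal/mol between the two distorted partners at the transition state at B3LYP-D3(BJ)/def2-SVP in the gas phase. Over the whole path, the calculation has a reaction energy that comes to -54.6 kcal/mol between the minima at the two ends of the path, in free energy (low modes after Grimme, 1 atm) at ωB97M-V/def2-TZVP//B3LYP-D3(BJ)/def2-SVP in the gas phase.

The frontier orbitals come next on the board. The gap from the HOMO of partner A to the LUMO of partner B at B3LYP-D3(BJ)/def2-SVP, 9.1 eV, is larger than the gap from the HOMO of partner B to the LUMO of partner A at B3LYP-D3(BJ)/def2-SVP, 5.1 eV.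

One last question remains: how far have the bonds come at the saddle point? The charges are IAO charges and the bond orders are of Wiberg's kind, in the IAO basis, at B3LYP-D3(BJ)/def2-SVP. Partner A has taken up 0.12 e of charge at the transition state, and partner B has given up 0.12 e of charge at the transition state. The two new contacts carry a bond order of 0.22 for N2-C8 at the transition state and a bond order of 0.34 for N5-C9. Inside the partners we read a bond order of 1.39 for N2-N7, a bond order of 2.13 for N7-N5 and a bond order of 2.52 for C8-C9. N2-C8 has made 18% of its change in bond order, and N5-C9 has made 26% of its change in bond order. On average the two forming bonds stand at 22% of their change in bond order, and the calculation assigns a synchronicity of 0.83 at the transition state. The blind forecast that the transition state would be central does not hold: this is an early transition state.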